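Which bonds change in this step, at which atoms, and what barrier does the calculation give for it? The reactant is `CS[C:7](=[S:4])[O:5][C@@:2]1(C(C)=O)CCCC[CH2:9]1`, a six-membered carbocycle in which C2 carries an acetyl group and the oxygen O5, while the ring methylene C9 next to it carries H9 as one of its two hydrogens. O5 links C2 to C7, and C7 carries a methylthio group and a double bond to S4. The products are `CS[C:7]([SH:4])=[O:5]` and `CC(=O)[C:2]1=[CH:9]CCCC1`. The step drawn here, read from left to right, is a Chugaev elimination. Six atoms take part, linked as a chain in the reactant: S4 to C7 to O5 to C2 to C9 to H9. The hydrogen and the oxygen leave neighbouring ring carbons, C9 and C2. At one end of the chain, H9-S4 forms and H9-C9 breaks. In the middle, C2-O5 breaks, which separates the ring from C7. Two bonds break and one forms, and three others change order: C9-C2 rises to a double bond, O5-C7 rises to a double bond, and C7-S4 drops to a single bond. The acetyl group and the methylthio group appear on the list of changing bonds nowhere. At the saddle point the reacting atoms form a ring of six atoms, and the acetyl carbonyl group lies s-cis to the forming C9-C2 double bond. New in the ketone product is the cyclohexene ring, with C2 bearing the acetyl group and C9 one hydrogen. In the other product, C7 bears the methylthio group, the doubly bonded O5 and S4, which now bears the former H9. The geometries come from B3LYP-D3(BJ)/def2-SVP; the barriers, electronic energies in the gas phase, count from the reactant at its lowest located minimum. 23.5 kcal/mol at B3LYP-D3(BJ)/def2-SVP, 21.6 kcal/mol at B3LYP-D3(BJ)/def2-TZVP: this step's barrier moves by -1.9 kcal/mol between the two. The 73 steps of its class computed alike show -1.6 kcal/mol in the median for that change, eight of ten between -2.3 kcal/mol and -0.9 kcal/mol: this step lies inside that span. Add the class's median to a barrier at B3LYP-D3(BJ)/def2-SVP: in eight of ten or more of these steps the sum lay within 0.7 kcal/mol of the barrier at B3LYP-D3(BJ)/def2-TZVP; on a next step of the class allow for as much. For this step the sum is 21.9 kcal/mol and the barrier at B3LYP-D3(BJ)/def2-TZVP 21.6 kcal/mol: 0.3 kcal/mol apart, within the allowance; with nothing added the two barriers lie 1.9 kcal/mol apart; this step is one of the 73 steps counted.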